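`C[C:7]1(C)[N:8]=[N:9][C:2]2(CCC2)[S:3]1`

Notes to self on this spiro ring. The reactant is a five-membered ring holding one sulfur, two nitrogens and two carbons, with a cyclobutane joined on at a spiro centre. C7 carries two methyl groups and is bonded to N8 and S3. C2 is the spiro carbon, a member of the cyclobutane, and is bonded to N9 and S3. S3 sits between C7 and C2, and N8 and N9 are joined by a double bond.

The step as drawn: `C[C:7]1(C)[N:8]=[N:9][C:2]2(CCC2)[S:3]1>>C[C:7](C)=[S+:3][C-:2]1CCC1.[N:8]#[N:9]`.

The step drawn here, read from left to right, is a loss of dinitrogen from a 2,5-dihydro-1,3,4-thiadiazole to a reactive thiocarbonyl ylide, which goes on to a thiirane in the Barton-Kellogg olefination.

C7-N8 and N9-C2 break, and N8 and N9 leave as dinitrogen. C7 and C2 stay bonded to S3.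

From the structures the forecaster reasoned that the two ends of the ring would behave differently. It reasoned that C7 should tolerate electron deficiency well with its two methyl groups. It thought that flattening C2 would cost extra in the cyclobutane. The forecaster concluded that C7-N8 would change before N9-C2. The forecaster inferred that the path would run in two stages, with N9-C2 letting go only after the transition state. The forecaster argued that a stable departing dinitrogen and a reactive ylide should balance out, so the transition state should be central. The barrier was expected to be thermally accessible, and the methyl groups on C7 should lower it somewhat.

Conventions before any numbers: barriers are counted from the minimum at the reactant end of the path; unless something else is named they are given in electronic energy, in the gas phase, at B3LYP-D3(BJ)/def2-SVP. Also, bond orders are Wiberg bond orders in the IAO basis.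

Now the walk along the path, watching C7-N8 and N9-C2. At 3% of the stretch of the path in which the bonds change the electronic energy at B3LYP-D3(BJ)/def2-SVP in the gas phase is 8.7 kcal/mol above the minimum at the reactant end of the path, with C7-N8 at 1.59 Å (bond order 0.90), N9-C2 at 1.54 Å (0.94).

Where does the transition state lie? The transition state comes at 45% of the stretch of the path in which the bonds change. Watch C7-N8 and N9-C2 there: at 45% of the stretch of the path in which the bonds change the electronic energy at B3LYP-D3(BJ)/def2-SVP in the gas phase is 30.1 kcal/mol above the minimum at the reactant end of the path, with C7-N8 at 2.07 Å (bond order 0.41), N9-C2 at 2.07 Å (0.41).

How do the two bonds compare at that point? At the transition state, N9-C2 and C7-N8 are about equally far along.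

And do C7-N8 and N9-C2 change one after the other? The blind forecast that C7-N8 would change before N9-C2 along the path does not hold: along the path C7-N8 and N9-C2 change together. C7-N8 is half changed at 38% of the stretch of the path in which the bonds change, and N9-C2 is half changed at 39% of that stretch.

For the character of this saddle point, the blind forecast that the transition state would be central holds: judged by how far the bond changes have come at the transition state, 59% on average (under 40% early, over 60% late), the transition state is central; the per cent of the stretch says where it lies on the way, which is another measure. The blind forecast that the path would run in two stages does not hold: the path runs in one stage.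

Now the height of the climb. The calculation gives a 34.8 kcal/mol barrier in electronic energy above the minimum at the reactant end of the path at ωB97M-V/def2-TZVP//B3LYP-D3(BJ)/def2-SVP in the gas phase. Next to it stands a 30.1 kcal/mol barrier in electronic energy above the minimum at the reactant end of the path at B3LYP-D3(BJ)/def2-SVP in the gas phase. The blind forecast of 27.0 kcal/mol for the barrier in electronic energy above the minimum at the reactant end of the path at B3LYP-D3(BJ)/def2-SVP in the gas phase was 3.1 kcal/mol too low.

The point at 45% of the stretch of the path in which the bonds change is not the path's end: its energy stands 13.6 kcal/mol above the minimum at the product end of the path. The calculation gives a reaction energy of 16.5 kcal/mol in electronic energy between the minima at the two ends of the path at B3LYP-D3(BJ)/def2-SVP in the gas phase.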